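`COC(=O)C[N+:2](=[CH2:6])[O-:7].C[C:5]#[CH:9]`

Two bonds have to be made: C6-C9 forms between the methylene carbon of `[CH2:6]=[N+:2]([O-:7])CC(=O)OC` and the terminal carbon of `[CH:9]#[C:5]C`, and O7-C5 forms between the oxide oxygen and the methyl-bearing carbon of the alkyne. No bond breaks outright. As drawn, C6-N2 drops to a single bond, and the triple bond C9-C5 is kept as a double bond in `COC(=O)C[N:2]1[CH2:6][CH:9]=[C:5](C)[O:7]1`. The formal charges on N2 and O7 vanish in the same step. At the saddle point the reacting atoms N2, C6, C9, C5 and O7 form a ring of five atoms. The ester group stays on the methylene carbon attached to N2 and takes no part in the bond changes.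

The saddle point and the minima on both sides were optimised at B3LYP-D3(BJ)/def2-SVP; every other level enters as a single point on those geometries. How high is the barrier at the level of the geometries, and what does each of the other levels make of it? By convention, energies are given in electronic energy at B3LYP-D3(BJ)/def2-SVP in the gas phase, unless something else is named, and a barrier is counted from the separated molecules. The optimisation level itself yields a 5.5 kcal/mol barrier in electronic energy above the separated molecules at B3LYP-D3(BJ)/def2-SVP in the gas phase. The single points are taken one level after another, starting with a 12.3 kcal/mol barrier in electronic energy above the separated molecules at B3LYP/6-31G(d)//B3LYP-D3(BJ)/def2-SVP in the gas phase. Next comes a 9.9 kcal/mol barrier in electronic energy above the separated molecules at M06-2X/6-311+G(d,p)//B3LYP-D3(BJ)/def2-SVP in the gas phase. With the other basis set the calculation finds an 11.5 kcal/mol barrier in electronic energy above the separated molecules at M06-2X/def2-TZVP//B3LYP-D3(BJ)/def2-SVP in the gas phase. Then there is an 8.6 kcal/mol barrier in electronic energy above the separated molecules at PBE0-D3(BJ)/def2-TZVP//B3LYP-D3(BJ)/def2-SVP in the gas phase. The series closes with an 8.7 kcal/mol barrier in electronic energy above the separated molecules at ωB97X-D/def2-SVP//B3LYP-D3(BJ)/def2-SVP in the gas phase.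

What does the ring closure release? The computed answer at the level of the geometries is a reaction energy of -54.6 kcal/mol in electronic energy between the separate, relaxed molecules of the two sides at B3LYP-D3(BJ)/def2-SVP in the gas phase. One of the single points, for contrast, has a reaction energy of -52.7 kcal/mol in electronic energy between the separate, relaxed molecules of the two sides at M06-2X/def2-TZVP//B3LYP-D3(BJ)/def2-SVP in the gas phase.

How does each barrier stand against that of the optimisation level? In electronic energy in the gas phase, the change from B3LYP-D3(BJ)/def2-SVP to B3LYP/6-31G(d)//B3LYP-D3(BJ)/def2-SVP raises the barrier, counted from the separated molecules, by 6.7 kcal/mol. In electronic energy in the gas phase, the change from B3LYP-D3(BJ)/def2-SVP to M06-2X/6-311+G(d,p)//B3LYP-D3(BJ)/def2-SVP raises the barrier, counted from the separated molecules, by 4.3 kcal/mol. In electronic energy in the gas phase, the change from B3LYP-D3(BJ)/def2-SVP to M06-2X/def2-TZVP//B3LYP-D3(BJ)/def2-SVP raises the barrier, counted from the separated molecules, by 6.0 kcal/mol. In electronic energy in the gas phase, the change from B3LYP-D3(BJ)/def2-SVP to PBE0-D3(BJ)/def2-TZVP//B3LYP-D3(BJ)/def2-SVP raises the barrier, counted from the separated molecules, by 3.1 kcal/mol. In electronic energy in the gas phase, the change from B3LYP-D3(BJ)/def2-SVP to ωB97X-D/def2-SVP//B3LYP-D3(BJ)/def2-SVP raises the barrier, counted from the separated molecules, by 3.2 kcal/mol.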